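Let us put the step on the board, `C[C:11]1=[CH:3][CH2:7][CH:6]=[C:8](c2cccc(C#N)c2)[CH2:5]1>>C[c:11]1[cH:3][cH:7][cH:6][c:8](-c2cccc(C#N)c2)[cH:5]1.[H][H]`, and start with what has to happen to the bonds: H7-H5 forms, H7-C7 breaks and C5-H5 breaks. As drawn, from left to right, this step is a loss of dihydrogen from a cyclohexa-1,4-diene to an arene.

We read the reactant, `C[C:11]1=[CH:3][CH2:7][CH:6]=[C:8](c2cccc(C#N)c2)[CH2:5]1`, atom by atom. It has a six-membered ring with a methyl group on C11 and, on C8, a benzene ring that bears a cyano group. C7 and C5 are the two ring carbons that carry two hydrogens each. Between them lie C3 and C11 along one path round the ring, and C6 and C8 along the other. H7 sits on C7 and H5 on C5, and these two hydrogens end up as one molecule, `[H][H]`. C3-C11 and C8-C6 are the double bonds of the reactant. C7-C3, C7-C6, C11-C5 and C5-C8 are single as drawn, and they gain double-bond character. In `Cc1cccc(-c2cccc(C#N)c2)c1` all six atoms of that ring belong to the arene.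

So we have two questions for the board. How high is the saddle point of this step, and what energy separates the two sides? And how far do those numbers differ from one level to another?

We take the saddle point and the minima on both sides as optimised at B3LYP-D3(BJ)/def2-SVP in the gas phase, and every other level here is a single point on those structures. Energies are given in electronic energy at B3LYP-D3(BJ)/def2-SVP in the gas phase, unless something else is named, and a barrier is counted from the reactant at its lowest located minimum.

We begin where the structures come from, and the calculation gives a barrier of 46.5 kcal/mol in electronic energy above the reactant at its lowest located minimum at B3LYP-D3(BJ)/def2-SVP in the gas phase. For the two sides we write down a reaction energy in electronic energy between the separate, relaxed molecules of the two sides at B3LYP-D3(BJ)/def2-SVP in the gas phase that comes to -0.2 kcal/mol.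

Now we keep the functional and change the basis set. That single point gives a barrier of 46.8 kcal/mol in electronic energy above the reactant at its lowest located minimum at B3LYP-D3(BJ)/def2-TZVP//B3LYP-D3(BJ)/def2-SVP in the gas phase. The two sides come to a reaction energy in electronic energy between the separate, relaxed molecules of the two sides at B3LYP-D3(BJ)/def2-TZVP//B3LYP-D3(BJ)/def2-SVP in the gas phase that comes to -2.3 kcal/mol. Going from B3LYP-D3(BJ)/def2-SVP to B3LYP-D3(BJ)/def2-TZVP//B3LYP-D3(BJ)/def2-SVP, in electronic energy in the gas phase, moves the barrier, counted from the reactant at its lowest located minimum, by 0.3 kcal/mol, which counts as about the same.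

Let us keep that basis set and change the functional. On the board goes a barrier of 50.1 kcal/mol in electronic energy above the reactant at its lowest located minimum at ωB97M-V/def2-TZVP//B3LYP-D3(BJ)/def2-SVP in the gas phase. Beside it we note a reaction energy in electronic energy between the separate, relaxed molecules of the two sides at ωB97M-V/def2-TZVP//B3LYP-D3(BJ)/def2-SVP in the gas phase that comes to 2.1 kcal/mol. Going from B3LYP-D3(BJ)/def2-SVP to ωB97M-V/def2-TZVP//B3LYP-D3(BJ)/def2-SVP, in electronic energy in the gas phase, raises the barrier, counted from the reactant at its lowest located minimum, by 3.5 kcal/mol.

The basis set stays once more, with another functional. The climb comes out as a barrier of 51.7 kcal/mol in electronic energy above the reactant at its lowest located minimum at ωB97X-D/def2-TZVP//B3LYP-D3(BJ)/def2-SVP in the gas phase. For the two sides we get a reaction energy in electronic energy between the separate, relaxed molecules of the two sides at ωB97X-D/def2-TZVP//B3LYP-D3(BJ)/def2-SVP in the gas phase that comes to 2.5 kcal/mol. Going from B3LYP-D3(BJ)/def2-SVP to ωB97X-D/def2-TZVP//B3LYP-D3(BJ)/def2-SVP, in electronic energy in the gas phase, raises the barrier, counted from the reactant at its lowest located minimum, by 5.1 kcal/mol.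

Now this functional stays and the basis set changes. We write a barrier of 51.6 kcal/mol in electronic energy above the reactant at its lowest located minimum at ωB97X-D/6-311+G(d,p)//B3LYP-D3(BJ)/def2-SVP in the gas phase. Under it goes a reaction energy in electronic energy between the separate, relaxed molecules of the two sides at ωB97X-D/6-311+G(d,p)//B3LYP-D3(BJ)/def2-SVP in the gas phase that comes to 3.0 kcal/mol. Going from B3LYP-D3(BJ)/def2-SVP to ωB97X-D/6-311+G(d,p)//B3LYP-D3(BJ)/def2-SVP, in electronic energy in the gas phase, raises the barrier, counted from the reactant at its lowest located minimum, by 5.1 kcal/mol.

One entry remains, with that basis set and a different functional. Here we have a barrier of 50.9 kcal/mol in electronic energy above the reactant at its lowest located minimum at M06-2X/6-311+G(d,p)//B3LYP-D3(BJ)/def2-SVP in the gas phase. Next to it stands a reaction energy in electronic energy between the separate, relaxed molecules of the two sides at M06-2X/6-311+G(d,p)//B3LYP-D3(BJ)/def2-SVP in the gas phase that comes to 1.4 kcal/mol. Going from B3LYP-D3(BJ)/def2-SVP to M06-2X/6-311+G(d,p)//B3LYP-D3(BJ)/def2-SVP, in electronic energy in the gas phase, raises the barrier, counted from the reactant at its lowest located minimum, by 4.3 kcal/mol.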